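The ring in `C[C:4](=O)[C@:2]1(C)[CH:8]=[CH:1][C:3](c2ncco2)=[CH:6]1` has five carbons. C2 is the quaternary one: it carries a methyl group and an acetyl group, whose carbonyl carbon is C4. On one side of C2 stands C6, a ring carbon with one hydrogen, joined by a double bond to C3, and C3 bears the oxazolyl group. On the other side stands C8, also with one hydrogen, joined by a double bond to C1, and C1 carries a hydrogen.

The acetyl group has two places to go. In the shift towards the group, C4-C2 breaks and C4-C6 forms: `C[C:4](=O)[C@:2]1(C)[CH:8]=[CH:1][C:3](c2ncco2)=[CH:6]1>>C[C:4](=O)[C@@H:6]1[C:2](C)=[CH:8][CH:1]=[C:3]1c1ncco1`. In the shift to the remote carbon, C4-C2 breaks and C4-C8 forms: `C[C:4](=O)[C@:2]1(C)[CH:8]=[CH:1][C:3](c2ncco2)=[CH:6]1>>C[C:4](=O)[C@H:8]1[C:2](C)=[CH:6][C:3](c2ncco2)=[CH:1]1`.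

The forecaster pictured the five ring carbons at the transition state sharing electron density mainly at the two ends and the middle carbon. For the shift to C8 that middle carbon would be C3, and the oxazolyl group there could spread the density through its own ring. For the shift to C6 the middle carbon would be C1, and the group on C3 should sit at a node and help little. The approach to C6 should also bring the acetyl group alongside the oxazolyl group, while no such group should stand beside C8. The forecaster expected that the shift to the remote carbon would have the lower barrier.

Unless the sentence names something else, read every energy as electronic energy at ωB97M-V/def2-TZVP on geometries from B3LYP-D3(BJ)/def2-SVP in the gas phase and every barrier as measured from the reactant at its lowest located minimum. On the two barriers: the blind forecast that the shift to the remote carbon path would have the lower barrier does not hold: the barrier in electronic energy above the reactant at its lowest located minimum at ωB97M-V/def2-TZVP//B3LYP-D3(BJ)/def2-SVP in the gas phase on the shift towards the group path, 20.9 kcal/mol, and that on the shift to the remote carbon path, 21.8 kcal/mol, are about the same. Put as a single gap, the barrier in electronic energy above the reactant at its lowest located minimum at ωB97M-V/def2-TZVP//B3LYP-D3(BJ)/def2-SVP in the gas phase of the shift to the remote carbon path and that of the shift towards the group path lie 0.9 kcal/mol apart, which counts as about the same. The shift towards the group path and the shift to the remote carbon path lie too close to name a winner.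

Now the transition states themselves. The bond orders are of Wiberg's kind, in the IAO basis and the charges are IAO charges, at B3LYP-D3(BJ)/def2-SVP. Take the new bond on each path: C4-C6 has made 42% of its change in bond order at the transition state of the shift towards the group path, and C4-C8 has made 42% of its change in bond order at the transition state of the shift to the remote carbon path. As for their place along the paths, the transition state is central in both paths. The two paths are about the same in the share of its change in bond order that C4-C2 has made, the charge on C4 and the charge on C2, all at the transition state. At the receiving carbons the calculation shows C6 with a charge of -0.15 e at the transition state of the shift towards the group path and C8 with a charge of -0.15 e at the transition state of the shift to the remote carbon path.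

The two paths end in different molecules. The shift towards the group leaves `C[C:4](=O)[C@@H:6]1[C:2](C)=[CH:8][CH:1]=[C:3]1c1ncco1`, with the acetyl group on C6, right next to C3 and its oxazolyl group. Here C2-C8 and C3-C1 gain double-bond character, while C6-C3 and C1-C8 drop to a single bond. The shift to the remote carbon leaves `C[C:4](=O)[C@@H:8]1[CH:1]=[C:3](c2ncco2)[CH:6]=[C:2]1C`, with the acetyl group on C8. Here C2-C6 and C1-C3 gain double-bond character, while C8-C1 and C3-C6 drop to a single bond.

For each product set against the reactant, the reaction energy in electronic energy between the reactant and the product, each at its lowest located minimum at ωB97M-V/def2-TZVP//B3LYP-D3(BJ)/def2-SVP in the gas phase on the shift to the remote carbon path, -1.6 kcal/mol, is higher than that on the shift towards the group path, -4.4 kcal/mol. One comparison remains: the barrier in electronic energy above the reactant at its lowest located minimum at B3LYP-D3(BJ)/def2-SVP in the gas phase on the shift towards the group path, 17.8 kcal/mol, is lower than that on the shift to the remote carbon path, 19.0 kcal/mol.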